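`N[C:5](O)=[CH2:7].C[CH2:9][CH2:4]N`

Which of the bonds C5-H4, C7-H9, H4-C4 and H9-C9 have to be made, and which broken, in `N[C:5](O)=[CH2:7].C[CH2:9][CH2:4]N>>C/[CH:9]=[CH:4]\N.N[CH:5](O)[CH3:7]`? In this step two carbon-hydrogen bonds form, two carbon-hydrogen bonds break, a carbon-carbon single bond becomes a double bond and a carbon-carbon double bond becomes a single bond; the steps of its class, steps that start from two molecules, taken from a public data set and computed anew, all share this pattern of bonds between the same elements. The sorting looks at the changing bonds and at which of them share an atom, at nothing beyond in the molecules; the members hold up to 10 non-hydrogen atoms.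

Now to your case. What are the two molecules? On the left you have `[CH2:7]=[C:5](N)O`, an alkene of two carbons: C5 carries an amino group and a hydroxyl group, and C7 is a methylene end joined to C5 by the double bond. Its partner is `C[CH2:9][CH2:4]N`, propylamine. Read along its chain and you meet a methyl group on C9, then C4, which carries the amino group. C9 holds H9, and C4 holds H4.

Which carbon takes which hydrogen? C5 takes H4 from C4: C5-H4 forms and H4-C4 breaks. C7 takes H9 from C9: C7-H9 forms and H9-C9 breaks. And the carbon-carbon bonds? C4-C9 rises to a double bond, and C5-C7 drops to a single bond. At the saddle point the reacting atoms form a ring of six atoms: C5, H4, C4, C9, H9 and C7.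

What do you have on the right? In `C/[CH:9]=[CH:4]\N`, C4-C9 is the new double bond, with the amino group on C4 and the methyl group on C9. In `[CH3:7][CH:5](N)O`, C5 now bears the former H4 beside its amino and hydroxyl groups, and C7, with the former H9, is a methyl carbon.

Both barriers count from the separated molecules, at B3LYP-D3(BJ)/def2-SVP, with geometries and harmonic frequencies of that level, as ideal gases at 298.15 K and 1 atm each; in this class two molecules meet at the saddle point. A Gibbs free energy of activation adds to the electronic barrier the changes in zero-point energy, thermal enthalpy and, times minus the temperature, entropy. This step has an electronic barrier of 49.2 kcal/mol; in free energy it stands at 58.1 kcal/mol: a correction of +8.9 kcal/mol. By itself the entropy term is +12.5 kcal/mol: two molecules that moved freely are one unit at the saddle point, and that motion is now vibration. Four in five of 74 counted steps of the class show a correction from +7.2 kcal/mol to +9.0 kcal/mol, median +8.1 kcal/mol; this step's correction lies inside that range. A margin of 0.9 kcal/mol around the electronic barrier plus 8.1 kcal/mol took in at least four in five of these steps: keep it for a further step. For this step the sum is 57.3 kcal/mol, the computed barrier 58.1 kcal/mol: a gap of 0.8 kcal/mol, inside the margin. With the geometries unchanged, a better level, ωB97M-V/def2-TZVP, gives this step an electronic barrier of 59.0 kcal/mol.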